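`C1CC1[N+:4](=[CH2:8])[O-:3].COC[C:5]#[CH:9]`

Let us start with the bonds. C8-C9 forms and O3-C5 forms, and these two new bonds join `C1CC1[N+:4](=[CH2:8])[O-:3]` to `COC[C:5]#[CH:9]`. In the first molecule C8 is a methylene end doubly bonded to N4, which carries a formal positive charge, a cyclopropyl group and the negatively charged O3. In the second molecule C9 is the terminal alkyne carbon, and C5 bears the methoxymethyl group. In the drawing C8-N4 drops to a single bond, and C5-C9 drops from a triple to a double bond. What we get is `COC[C:5]1=[CH:9][CH2:8][N:4](C2CC2)[O:3]1`, a five-membered ring holding O3 and N4 side by side. At the saddle point the reacting atoms form a ring of five atoms.

Now the questions for the whiteboard. How high is the barrier, in which kind of energy, and counted from where?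

We need a convention at this point: barriers are counted from the separated molecules; unless something else is named they are given in electronic energy, in the gas phase, at ωB97M-V/def2-TZVP//B3LYP-D3(BJ)/def2-SVP. On that convention the calculation gives a barrier of 11.6 kcal/mol in electronic energy above the separated molecules at ωB97M-V/def2-TZVP//B3LYP-D3(BJ)/def2-SVP in the gas phase.

We now walk through the kinds of energy. As for the vibrational ground level, going from electronic energy to electronic energy with zero-point energy at B3LYP-D3(BJ)/def2-SVP in the gas phase moves the barrier, counted from the separated molecules, by 1.0 kcal/mol, which counts as about the same. The enthalpy of activation is the difference in enthalpy between the transition state and the chosen starting point, that is, the electronic energy with zero-point and thermal corrections added. For this step, going from electronic energy to enthalpy at B3LYP-D3(BJ)/def2-SVP in the gas phase moves the barrier, counted from the separated molecules, by 0.6 kcal/mol, which counts as about the same. Then comes the free energy, and here going from electronic energy to free energy (harmonic, 1 atm) at B3LYP-D3(BJ)/def2-SVP in the gas phase raises the barrier, counted from the separated molecules, by 13.1 kcal/mol. The computed value on that scale is a barrier of 24.7 kcal/mol in free energy (harmonic, 1 atm) above the separated molecules at ωB97M-V/def2-TZVP//B3LYP-D3(BJ)/def2-SVP in the gas phase. What does the treatment of the low modes do to it? With that treatment we find a barrier of 25.5 kcal/mol in free energy (low modes after Grimme, 1 atm) above the separated molecules at ωB97M-V/def2-TZVP//B3LYP-D3(BJ)/def2-SVP in the gas phase. What does the standard state do? With the other standard state the same saddle point shows a barrier of 23.6 kcal/mol in free energy (low modes after Grimme, 1 M) above the separated molecules at ωB97M-V/def2-TZVP//B3LYP-D3(BJ)/def2-SVP in the gas phase.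

That leaves the starting point of the count. From where else can we count? For the second starting point the optimised structures yield a barrier of 16.5 kcal/mol in electronic energy above the complex of the two partners at ωB97M-V/def2-TZVP//B3LYP-D3(BJ)/def2-SVP in the gas phase. On the free-energy scale we then have a barrier of 18.9 kcal/mol in free energy (low modes after Grimme, 1 atm) above the complex of the two partners at ωB97M-V/def2-TZVP//B3LYP-D3(BJ)/def2-SVP in the gas phase. How far apart do the two zeros lie at the level of the geometries? There, counted from the complex of the two partners the barrier in electronic energy at B3LYP-D3(BJ)/def2-SVP in the gas phase is 6.3 kcal/mol higher than counted from the separated molecules. The depth of the complex is no sharp number here: in a double-zeta basis close partners borrow each other's basis functions, and that lowers both the complex and the transition state by a few kcal/mol against the separated molecules.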